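`CC[C:5](=[O:2])[C@:1](O)([O-:8])[C:4](C)(C)C`

Let us start with what is on the board. C1 carries a hydroxyl group, the oxyanion O8 and the tert-butyl carbon C4. Its neighbour C5 is a ketone carbon, with O2 as its oxygen and an ethyl group as its other substituent. Here is the step as we draw it: `CC[C:5](=[O:2])[C@:1](O)([O-:8])[C:4](C)(C)C>>CC[C@@:5]([O-:2])([C:1](O)=[O:8])[C:4](C)(C)C`. As drawn, from left to right, this step is a 1,2-shift of a carbon group in the hydroxide adduct of an aliphatic 1,2-diketone, the migration step of the benzilic acid rearrangement.

We read the changes off the two sides. The C4-C5 bond forms and the C1-C4 bond breaks, so the tert-butyl group passes from C1 to C5. O8-C1 rises to a double bond, C5-O2 drops to a single bond, and the negative charge now stands on O2. The product has a carboxylic acid group and the oxyanion O2 on the same carbon, C5.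

How high is the climb, and which way does the energy go? The forecaster reasoned from the structures alone. The forecaster reasoned that two oxygens on one carbon make a high-energy arrangement. It thought that the acid carbonyl would be stabilised by the adjacent hydroxyl lone pair. It reasoned that this carbonyl should be markedly stronger than the ketone carbonyl given up. The forecaster expected the alkoxide charge on O2 to be better shielded on its tertiary carbon. The forecaster concluded that the step should run clearly downhill.

The forecaster judged that the migrating group would set the barrier. A tertiary alkyl group should migrate more easily than a primary one because its carbon could tolerate partial positive character. It would lack the pi system that was thought to let aryl groups migrate cheaply. The forecaster reasoned that the alkoxide push from O8 would ease the shift.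

We need a common footing: the level is ωB97M-V/def2-TZVP//B3LYP-D3(BJ)/ma-def2-SVP (with p functions on hydrogen) in a conductor-like polarizable continuum model of water and the energies are given in electronic energy, unless something else is named; a barrier is counted from the reactant at its lowest located minimum; the geometries were optimised in that medium too. The migration faces a 23.2 kcal/mol barrier in electronic energy above the reactant at its lowest located minimum at ωB97M-V/def2-TZVP//B3LYP-D3(BJ)/ma-def2-SVP (with p functions on hydrogen) in a conductor-like polarizable continuum model of water. For the height of the climb, the blind forecast of 22.0 kcal/mol for the barrier in electronic energy above the reactant at its lowest located minimum at ωB97M-V/def2-TZVP//B3LYP-D3(BJ)/ma-def2-SVP (with p functions on hydrogen) in a conductor-like polarizable continuum model of water was 1.2 kcal/mol too low, which counts as a hit.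

Now we walk through the kinds of energy, starting from that bare electronic value. Next on the board comes a 22.9 kcal/mol barrier in electronic energy with zero-point energy above the reactant at its lowest located minimum at ωB97M-V/def2-TZVP//B3LYP-D3(BJ)/ma-def2-SVP (with p functions on hydrogen) in a conductor-like polarizable continuum model of water. Then we write a 22.4 kcal/mol barrier in enthalpy above the reactant at its lowest located minimum at ωB97M-V/def2-TZVP//B3LYP-D3(BJ)/ma-def2-SVP (with p functions on hydrogen) in a conductor-like polarizable continuum model of water. The free energy of activation is the gap in free energy between the saddle point and the reactant, the quantity that enters a rate expression. Here the calculation has a 23.9 kcal/mol barrier in free energy (harmonic, 1 atm) above the reactant at its lowest located minimum at ωB97M-V/def2-TZVP//B3LYP-D3(BJ)/ma-def2-SVP (with p functions on hydrogen) in a conductor-like polarizable continuum model of water. The other standard state gives a 23.9 kcal/mol barrier in free energy (harmonic, 1 M) above the reactant at its lowest located minimum at ωB97M-V/def2-TZVP//B3LYP-D3(BJ)/ma-def2-SVP (with p functions on hydrogen) in a conductor-like polarizable continuum model of water. The low-mode treatment gives a 23.5 kcal/mol barrier in free energy (low modes after Grimme, 1 atm) above the reactant at its lowest located minimum at ωB97M-V/def2-TZVP//B3LYP-D3(BJ)/ma-def2-SVP (with p functions on hydrogen) in a conductor-like polarizable continuum model of water. Its companion for the other standard state is a 23.5 kcal/mol barrier in free energy (low modes after Grimme, 1 M) above the reactant at its lowest located minimum at ωB97M-V/def2-TZVP//B3LYP-D3(BJ)/ma-def2-SVP (with p functions on hydrogen) in a conductor-like polarizable continuum model of water.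

Now we leave the structures alone and turn to the level of theory. With the saddle point and the minima on both sides kept as optimised at B3LYP-D3(BJ)/ma-def2-SVP (with p functions on hydrogen), the barrier in electronic energy above the reactant at its lowest located minimum in a conductor-like polarizable continuum model of water comes to 16.4 kcal/mol at B3LYP-D3(BJ)/ma-def2-SVP (with p functions on hydrogen), 15.2 kcal/mol at B3LYP-D3(BJ)/def2-TZVP, 21.4 kcal/mol at M06-2X/def2-TZVP, 21.5 kcal/mol at ωB97X-D/def2-TZVP and 23.2 kcal/mol at ωB97M-V/def2-TZVP.

That leaves the question of where the step leads. The step ends with a reaction energy of -5.3 kcal/mol in electronic energy between the minima at the two ends of the path at ωB97M-V/def2-TZVP//B3LYP-D3(BJ)/ma-def2-SVP (with p functions on hydrogen) in a conductor-like polarizable continuum model of water. The level of the geometries gives a reaction energy of -4.5 kcal/mol in electronic energy between the minima at the two ends of the path at B3LYP-D3(BJ)/ma-def2-SVP (with p functions on hydrogen) in a conductor-like polarizable continuum model of water. The step also has a reaction energy of -4.2 kcal/mol in electronic energy between the separate, relaxed molecules of the two sides at ωB97M-V/def2-TZVP//B3LYP-D3(BJ)/ma-def2-SVP (with p functions on hydrogen) in a conductor-like polarizable continuum model of water. The blind forecast of -12.0 kcal/mol for the reaction energy in electronic energy between the separate, relaxed molecules of the two sides at ωB97M-V/def2-TZVP//B3LYP-D3(BJ)/ma-def2-SVP (with p functions on hydrogen) in a conductor-like polarizable continuum model of water was 7.8 kcal/mol too low.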